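`C[C:3](=[O:6])[N:7](C)[SiH2:2]C(F)(F)F`

Take the carbon C3 at the centre of the drawing. It carries a methyl group, a doubly bonded oxygen, O6, and a nitrogen, N7, so the fragment is an amide. N7 has a methyl group of its own, and its third bond runs to a silicon, Si2. That silicon bears two hydrogens and a trifluoromethyl group, and the whole unit on N7 is a silyl group. No ring appears anywhere in the drawing, and no second molecule is involved. The step under discussion is `C[C:3](=[O:6])[N:7](C)[SiH2:2]C(F)(F)F>>C/[C:3]([O:6][SiH2:2]C(F)(F)F)=[N:7]\C`.

Read atom by atom, the two sides hold the same atoms, so the product is an isomer of the reactant and nothing enters or leaves. The silicon changes its partner: on the left it is bonded to N7, on the right to O6. Its two hydrogens and its trifluoromethyl group stay on it. C3 keeps its methyl group and N7 keeps its own, and neither of these methyl groups has any bond that changes. What does change lies in the stretch of three atoms from O6 through C3 to N7. The carbon-oxygen bond, double on the left, is drawn single on the right, and the carbon-nitrogen bond, single on the left, is drawn double. The silyl group has thus passed from one end of this stretch to the other, and the amide has become a silyl imidate, in which N7 carries its methyl group and a double bond to C3 and no silicon. How high does the saddle point between these two structures stand?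

No structure was relaxed in a solvent: each number there rests on single points at the gas-phase geometries and is set against the gas phase; energies are electronic, at B3LYP-D3(BJ)/def2-SVP, the barrier counted from the minimum at the reactant end of the path; 0.5 kcal/mol or less counts as about the same. The calculation finds a barrier of 9.1 kcal/mol in the gas phase for this migration of the silyl group. For acetonitrile, the conductor-like model lowers the barrier by 0.2 kcal/mol; SMD lowers it by 0.5 kcal/mol: both count as about the same as in the gas phase. For toluene, the conductor-like model lowers the barrier by 0.1 kcal/mol; SMD lowers it by 0.2 kcal/mol: both count as about the same as in the gas phase. In the conductor-like model the barrier comes out about the same in acetonitrile and in toluene: 0.1 kcal/mol apart. The charges are IAO charges. The labelled atoms are the silicon Si2, the carbon C3, the oxygen O6 and the nitrogen N7, and at them Si2-O6 forms, Si2-N7 breaks, N7-C3 rises to a double bond and C3-O6 drops to a single bond. At the transition state the labelled atoms bear about as much charge, signs aside, as at the reactant end of the path. Take 100 steps computed alike whose labelled atoms bear about as much charge, signs aside, at the transition state: acetonitrile in the conductor-like model lowers the barrier in 51 of them, leaves it about the same in 33 and raises it in 16; this step is among the 33 with about the same barrier; in SMD acetonitrile leaves this step's barrier about the same.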